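`CC/[CH:6]=[N+:1](/C)[CH2-:8].C[C:4](C(F)(F)F)=[CH2:9]`

Trust only what the drawing shows. Two bonds have to be made, C6-C4 and C8-C9, in the reaction as drawn: `CC/[CH:6]=[N+:1](/C)[CH2-:8].C[C:4](C(F)(F)F)=[CH2:9]>>CC[C@H:6]1[N:1](C)[CH2:8][CH2:9][C@:4]1(C)C(F)(F)F`. As drawn, from left to right, this step is a 1,3-dipolar cycloaddition of an azomethine ylide to an alkene. The drawing also marks two double bonds as giving way: C6-N1 drops to a single bond, and C4-C9 drops to a single bond.

Read the left side atom by atom. N1 carries the formal positive charge and a methyl group. It is double-bonded to C6, which bears an ethyl group and a hydrogen, and singly bonded to C8, a methylene end with the formal negative charge. In the other partner, C4 bears a methyl group and a trifluoromethyl group, and C9 is the methylene end, double-bonded to C4. On the right, N1, C6, C4, C9 and C8 stand in a ring of five atoms. N1 keeps its methyl group, C6 its ethyl group, and C4 both of its substituents. C6 and C4 are drawn as stereocentres.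

Energies lie beyond any drawing, and these must come from the calculation. The level is B3LYP-D3(BJ)/def2-SVP in the gas phase, the energies are given in electronic energy and a barrier is counted from the complex of the two partners, unless something else is named. By bond order is meant the Wiberg bond order in the IAO basis.

Take the two contacts C6-C4 and C8-C9 at a point on the climb: how long are they, and what bond order do they carry? 25% into the stretch of the path in which the bonds change, the electronic energy at B3LYP-D3(BJ)/def2-SVP in the gas phase stands at 2.2 kcal/mol above the complex of the two partners; C6-C4 is 2.69 Å long (bond order 0.16), C8-C9 is 2.50 Å long (0.23).

Where, then, does the transition state lie? The transition state comes at 29% of the stretch of the path in which the bonds change.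

How high does that saddle stand? The calculation gives a barrier that comes to 2.3 kcal/mol above the complex of the two partners, in electronic energy at B3LYP-D3(BJ)/def2-SVP in the gas phase. Beside it stands a barrier that comes to 3.9 kcal/mol above the complex of the two partners, in electronic energy at ωB97M-V/def2-TZVP//B3LYP-D3(BJ)/def2-SVP in the gas phase.

Judged by the bond orders of the two forming bonds, is this transition state early or late? The two forming bonds have made 20% of their change in bond order at the transition state, on average: by that measure (under 40% early, over 60% late) it is early; where it lies on the way, in per cent of the stretch, is another measure. The path runs in two stages through a single transition state, with no minimum between them.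

Now go back to C6-C4 and C8-C9: how long are they close to the end of the stretch in which they change? 99% into the stretch of the path in which the bonds change, the electronic energy at B3LYP-D3(BJ)/def2-SVP in the gas phase stands at 42.9 kcal/mol below the complex of the two partners; C6-C4 is 1.78 Å long (bond order 0.86), C8-C9 is 1.57 Å long (0.97).

From the point at 99% of that stretch the energy has 14.1 kcal/mol yet to fall to the minimum at the product end of the path. The calculation puts the whole step at a reaction energy of -57.0 kcal/mol between the minima at the two ends of the path, in electronic energy at B3LYP-D3(BJ)/def2-SVP in the gas phase.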